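`FC(F)(F)O[C@H:7]1[CH:9]=[CH:1][CH2:6]1`

C7-C6 is the bond that breaks in this reaction: `FC(F)(F)O[C@H:7]1[CH:9]=[CH:1][CH2:6]1>>FC(F)(F)O/[CH:7]=[CH:9]\[CH:1]=[CH2:6]`. As drawn, from left to right, this step is an electrocyclic ring opening of a cyclobutene. The reactant, `FC(F)(F)O[C@H:7]1[CH:9]=[CH:1][CH2:6]1`, is a four-membered carbon ring: C7 is bonded to C9 and to C6, C9 carries the double bond to C1, and C1 is bonded to C6, which closes the ring. C6 is a methylene carbon with two hydrogens, and C9 and C1 bear one hydrogen each. C7 is the substituted ring carbon. It bears one hydrogen and the oxygen of a trifluoromethoxy group, and it is drawn as a stereocentre with a defined configuration. That oxygen links C7 to a carbon bearing three fluorines, and this carbon stands outside the ring. The substituted carbon is therefore one end of the ring bond that has to go. C7-C6 breaks. C7-C9 rises to a double bond. C1-C6 rises to a double bond. C9-C1 drops to a single bond. No bond to oxygen or to hydrogen is touched as drawn, and the trifluoromethoxy group comes through unchanged. The product, `[CH2:6]=[CH:1]/[CH:9]=[CH:7]\OC(F)(F)F`, is an open chain of four carbons, with a methylene end at C6 and the oxygen now on a double-bond carbon, C7. The new double bond C7-C9 is drawn cis: the oxygen on C7 and C1 on C9 stand on the same side, and the stereocentre at C7 is gone. In this class one molecule passes through the saddle point; level, geometries and harmonic frequencies: B3LYP-D3(BJ)/def2-SVP, gas phase; both barriers count from the reactant at its lowest located minimum. The energy that vibrations keep at absolute zero, the zero-point energy, differs between starting point and saddle point: that difference is added. A correction of -2.1 kcal/mol leads from 45.1 kcal/mol in electronic energy to 43.0 kcal/mol with zero-point energy. 208 reactions of the class are counted: their median correction is -1.8 kcal/mol, and four of five run from -2.1 kcal/mol to -1.6 kcal/mol. For a further reaction of the class: its electronic barrier less 1.8 kcal/mol, margin 0.3 kcal/mol: enough in at least four of five counted reactions. 45.1 kcal/mol less 1.8 kcal/mol leaves 43.3 kcal/mol; computed: 43.0 kcal/mol; the gap, 0.3 kcal/mol, lies inside the margin.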